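Study notes on one step, the reaction as drawn: `N#CC[N:2]=[N+:3]=[N-:7].C[Si](C)(C)[C:1]#[CH:4]>>C[Si](C)(C)[c:1]1[n:2](CC#N)[n:3][n:7][cH:4]1`.

Bonds to make: N2-C1 and N7-C4. Bonds marked to break outright: none, and every atom of both molecules ends up in the product. The step drawn here, read from left to right, is a 1,3-dipolar cycloaddition of an azide to an alkyne.

The azide is `N#CC[N:2]=[N+:3]=[N-:7]`, a chain of three nitrogens. N2 is the nitrogen that carries the substituent, N3 is the central one with the formal plus charge, and N7 is the terminal one with the formal minus charge and no other neighbour. The substituent on N2 is a cyanomethyl group: a methylene joined to N2, with a cyano group on that methylene. So the cyano carbon stands two bonds from N2, and a reacting atom has the methylene as its direct neighbour.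

The alkyne is `[CH:4]#[C:1][Si](C)(C)C`, and C1 and C4 are its two carbons. C1 carries a trimethylsilyl group, so silicon sits directly on a reacting atom. C4 carries a hydrogen.

Now the pairing, which the labels give. The substituted nitrogen N2 bonds to the silylated carbon C1, and the terminal nitrogen N7 bonds to the hydrogen-bearing carbon C4. Both N2-C1 and N7-C4 form in the same step. C1-C4, a triple bond in the alkyne, is a ring bond in the product, `C[Si](C)(C)c1cnnn1CC#N`.

That product is a five-membered ring, read round as C1, N2, N3, N7, C4 and back to C1. The trimethylsilyl group on C1 and the cyanomethyl group on N2 end up on neighbouring ring atoms. C4 keeps its hydrogen, and N3 and N7 carry no substituent. The product is drawn with no formal charges. The cyano group stands outside the ring, its carbon-nitrogen triple bond drawn the same on both sides, and the three methyl groups on silicon are drawn the same on both sides too.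

At B3LYP-D3(BJ)/def2-SVP in the gas phase: electronic energies, counted from the complex of the two partners; a bond's progress is the share made of its change in Wiberg bond order between the path's two ends. 16.2 kcal/mol up to the saddle point, -66.4 kcal/mol from end to end of the path. The saddle point in numbers: N2-C1 2.34 Å (bond order 0.23) and N7-C4 2.01 Å (bond order 0.39). On the mean the two forming bonds have come 24% of their way at the saddle point; the 145 steps of its class computed alike show a median of 22%, eight of ten between 21% and 24%: this step lies at the upper edge of that span, within a point of its end. Of these steps the half with a reaction energy of -66.6 kcal/mol or under has its saddle points at a median of 21%, the other half at 22%: within a point of each other: in this class the two halves do not part; this step is of the less downhill half. The 87 classes computed alike, cut in three by their median reaction energies: in the most downhill third (-107.9 kcal/mol to -31.5 kcal/mol) the classes' saddle points lie at a median of 27%, in the middle third at 39%, in the third at the uphill end (-9.5 kcal/mol to +39.7 kcal/mol) at 51%; this step's class, at -66.6 kcal/mol, is of the first third; for related steps textbooks know this direction, the more downhill the earlier the saddle point, as the Hammond postulate. A next step of this step's class has 2 points to allow for around the class's median: eight of ten or more of its steps keep within that.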